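Two bonds have to be made in the reaction `CCC[C:3](=[C:9]=[O:1])[C:6](C)=[O:4].C[C:10]#[CH:7]>>CCC[c:3]1[c:9](=[O:1])[c:10](C)[cH:7][o:4][c:6]1C`: O4-C7 and C9-C10. Nothing has to break outright. The step drawn here, read from left to right, is a [4+2] cycloaddition of an alpha-oxoketene with an alkyne to a 4H-pyran-4-one.

In the alpha-oxoketene, C3 carries a propyl group and the acetyl carbon C6, whose oxygen is O4, and C3 is doubly bonded to the ketene carbon C9, which bears O1. In the alkyne, C10 carries the methyl group and C7 the hydrogen. The new bonds join the acetyl oxygen O4 to the hydrogen-bearing C7, and the ketene carbon C9 to the methyl-bearing C10.

The drawn product holds a six-membered ring. Walking round it from O4 gives C7, C10, C9, C3 and C6, and then O4 again. In this ring C3 keeps the propyl group, C6 and C10 keep their methyl groups, C7 keeps its hydrogen, and C9 bears O1.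

The drawing also rewrites other bonds. C3-C6 rises to a double bond, O4-C6 drops to a single bond, C3-C9 drops to a single bond, and the triple bond C7-C10 becomes a double bond. C9-O1 is drawn double on both sides. The drawing gives connectivity and nothing else; heights and distances have to come from the calculation.

In what follows, the level is B3LYP-D3(BJ)/def2-SVP in the gas phase and the energies are given in electronic energy, unless something else is named; a barrier is counted from the complex of the two partners. By bond order is meant the Wiberg bond order in the IAO basis. Along the path the bonds change in one stage.

The atoms to look at are the two pairs O4 with C7 and C9 with C10. For these pairs, at 24% of the stretch of the path in which the bonds change the electronic energy at B3LYP-D3(BJ)/def2-SVP in the gas phase is 21.3 kcal/mol above the complex of the two partners, with O4-C7 at 2.25 Å (bond order 0.13), C9-C10 at 2.21 Å (0.23).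

Where does the transition state lie? The transition state comes at 33% of the stretch of the path in which the bonds change.

How far have the bond changes come there? Judged by how far the bond changes have come at the transition state, 24% on average (under 40% early, over 60% late), the transition state is early; the per cent of the stretch says where it lies on the way, which is another measure.

How high is the summit? The calculation puts it at a 22.2 kcal/mol barrier in electronic energy above the complex of the two partners at B3LYP-D3(BJ)/def2-SVP in the gas phase. Beside it stands a 28.3 kcal/mol barrier in electronic energy above the complex of the two partners at ωB97M-V/def2-TZVP//B3LYP-D3(BJ)/def2-SVP in the gas phase.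

The bonds to read again are O4-C7 and C9-C10. For this pair, at 99% of the stretch of the path in which the bonds change the electronic energy at B3LYP-D3(BJ)/def2-SVP in the gas phase is 40.2 kcal/mol below the complex of the two partners, with O4-C7 at 1.42 Å (bond order 1.03), C9-C10 at 1.50 Å (1.01). The point at 99% of that stretch is not the path's end: its energy stands 21.4 kcal/mol above the minimum at the product end of the path. The calculation finds a reaction energy in electronic energy between the minima at the two ends of the path at B3LYP-D3(BJ)/def2-SVP in the gas phase that comes to -61.6 kcal/mol.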